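Let us start with what the forecaster has in front of it: the drawn structures, the bonds that change, the level, the medium and the questions it is asked. It has no energy, no distance and no bond order from any calculation. We put the step on the board as it stood there: `[CH:7]#[N+:6][S-:1].C1C[CH:9]=[C:2](C2OCCO2)C1>>C1C[C@H:9]2[S:1][N:6]=[CH:7][C@@:2]2(C2OCCO2)C1`. The step drawn here, read from left to right, is a 1,3-dipolar cycloaddition of a nitrile sulfide to an alkene. Partner A is `[CH:7]#[N+:6][S-:1]`, which bears S1, N6 and C7, and partner B is `[CH:9]1=[C:2](C2OCCO2)CCC1`, which bears C2 and C9.

Let us read the drawing slowly, since the drawing is all the forecaster has. In partner A the atoms run in a chain from C7 through N6 to S1, with a formal positive charge on N6 and a formal negative charge on S1. C7 carries one hydrogen and a triple bond to N6. Partner B is a five-membered carbon ring with a double bond between C2 and C9. C2 also carries a second five-membered ring, one that holds two oxygen atoms, and C9 carries a single hydrogen. On the right of the arrow, S1, N6, C7, C2 and C9 make up a new five-membered ring, and it shares the C2-C9 edge with the carbon ring. Two bonds form, C7-C2 and S1-C9. C7-N6 is drawn triple on the left and double on the right, and C2-C9 drops to a single bond. C2 ends up bonded to four carbon atoms, and C9 to S1, C2, one ring carbon and one hydrogen.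

Now we follow the forecaster from that drawing toward its guesses. The forecaster reasoned that the dipole would be reactive and that its orbital gap to an alkene would be small. It concluded that the intrinsic barrier should be low. The forecaster expected the attack on the substituted carbon to push that barrier up a little. On the geometry, the forecaster reasoned that a carbon-carbon bond would be building at one end and a carbon-sulfur bond at the other. It thought the carbon-sulfur bond would be longer and more polarizable by nature. The S1-C9 distance at the saddle point should therefore be noticeably longer than the C7-C2 distance. The forecaster thought the substituted C2 would keep C7-C2 somewhat longer than a plain alkene carbon would. Finally, the forecaster pictured both bonds far from their final lengths with C2 and C9 already pyramidalizing, and it concluded that the transition state should be central.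

Now we turn to the calculation. What follows is electronic energy at ωB97M-V/def2-TZVP on geometries from B3LYP-D3(BJ)/def2-SVP in the gas phase wherever nothing else is named, with each barrier counted from the complex of the two partners. Our first question is the climb from the complex. The computed step has a barrier in electronic energy above the complex of the two partners at ωB97M-V/def2-TZVP//B3LYP-D3(BJ)/def2-SVP in the gas phase that comes to 15.5 kcal/mol. The blind forecast of 13.0 kcal/mol for the barrier in electronic energy above the complex of the two partners at ωB97M-V/def2-TZVP//B3LYP-D3(BJ)/def2-SVP in the gas phase lies 2.5 kcal/mol under the calculated value. For the whole step we write down a -46.9 kcal/mol reaction energy in electronic energy between the minima at the two ends of the path at ωB97M-V/def2-TZVP//B3LYP-D3(BJ)/def2-SVP in the gas phase. Along the path the bonds change in one stage.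

Let us put the orbitals of the two partners on the board next. Partner A has the HOMO of partner A at -6.3 eV at B3LYP-D3(BJ)/def2-SVP and the LUMO of partner A at -0.7 eV at B3LYP-D3(BJ)/def2-SVP. Partner B has the HOMO of partner B at -6.6 eV at B3LYP-D3(BJ)/def2-SVP and the LUMO of partner B at 0.3 eV at B3LYP-D3(BJ)/def2-SVP. The gap from the HOMO of partner A to the LUMO of partner B at B3LYP-D3(BJ)/def2-SVP, 6.5 eV, is larger than the gap from the HOMO of partner B to the LUMO of partner A at B3LYP-D3(BJ)/def2-SVP, 6.0 eV.

Now we go to the saddle point and look at the two new bonds one at a time. At the carbon-carbon end, the optimised structure has C7-C2 measuring 2.23 Å at the transition state. The forecast of 2.25 Å for C7-C2 is 0.02 Å longer than the calculated value and counts as a hit. In the product the same bond has C7-C2 measuring 1.52 Å at the product end of the path. Over at the sulfur end, we find S1-C9 measuring 2.85 Å at the transition state. The forecast of 2.55 Å for S1-C9 is 0.30 Å shorter than the calculated value. The closed ring then has S1-C9 measuring 1.86 Å at the product end of the path.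

To say how far each bond has come, we need a scale. The charges are IAO charges and the bond orders are of Wiberg's kind, in the IAO basis, at B3LYP-D3(BJ)/def2-SVP. The bond order of C7-C2 at the transition state, 0.26, and that of S1-C9, 0.23, are about the same. The bonds that the partners bring along stand at a bond order of 2.26 for C7-N6 at the transition state and a bond order of 1.58 for C2-C9. Where, then, does the transition state lie on the path? C7-C2 stands at 27% of its change in bond order, and S1-C9 stands at 24% of its change in bond order. The two forming bonds have made 26% of their change in bond order on average. The blind forecast that the transition state would be central does not hold: the saddle point is early.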